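How much of the new carbon-carbon bond exists at the top of the barrier in the step drawn as `CC/[C:4]([CH:1]=[CH2:9])=[CH:7]/[CH:6]=[CH:8]\[C:5](C)=[CH2:2]>>CC[C:4]1=[CH:1]/[CH2:9][CH2:2]\[C:5](C)=[CH:8]/[CH:6]=[CH:7]\1`? Read along the chain, the atoms run C9, C1, C4, C7, C6, C8, C5, C2, with four double bonds: C9-C1, C4-C7, C6-C8 and C5-C2. An ethyl group sits on C4 and a methyl group on C5. C5 is joined directly to the methylene end C2, and the other methylene end, C9, is joined to C1. C9-C2 forms between these two ends. The drawn product holds an eight-membered ring that keeps both alkyl groups. In that ring, C9-C1, C4-C7, C6-C8 and C5-C2 are each drawn single, while C1-C4, C7-C6 and C8-C5 are drawn double.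

The step drawn here, read from left to right, is an 8 pi electrocyclic ring closure of an octatetraene. The barrier is counted from the lowest conformer of the tetraene; the reactant end of the computed path is a coiled form of the chain that lies above that conformer, so a height counted from that end is smaller and is not the barrier of the reaction.

How long is C9-C2 at the saddle point, and how much bond order does it carry there? What is the state of the bonds along the chain at that point? Where between open chain and ring does the transition state lie? To follow the bonds, note that the bond orders are of Wiberg's kind, in the IAO basis and the charges are IAO charges, at B3LYP-D3(BJ)/def2-SVP. The optimised geometry has C9-C2 measuring 2.32 Å at the transition state, beside C9-C2 measuring 1.53 Å at the product end of the path. That distance goes with a C9-C2 bond order of 0.30 at the transition state, and C9-C2 has covered 26% of the way to its product bond order. Of the bonds drawn double in the tetraene, the end pair has a C9-C1 bond order of 1.56 and a C5-C2 bond order of 1.53. The inner pair has a C4-C7 bond order of 1.48 and a C6-C8 bond order of 1.52. The bonds drawn single in the tetraene have a C1-C4 bond order of 1.30, a C7-C6 bond order of 1.33 and a C8-C5 bond order of 1.29. The transition state is early.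

How high is the barrier, and where does the step end? For the energies, what follows is enthalpy at ωB97M-V/def2-TZVP on geometries from B3LYP-D3(BJ)/def2-SVP in the gas phase, with each barrier counted from the reactant at its lowest located minimum, wherever nothing else is named. The ring closure costs a 14.1 kcal/mol barrier in enthalpy above the reactant at its lowest located minimum at ωB97M-V/def2-TZVP//B3LYP-D3(BJ)/def2-SVP in the gas phase. The step ends with a reaction energy of -17.3 kcal/mol in enthalpy between the reactant and the product, each at its lowest located minimum at ωB97M-V/def2-TZVP//B3LYP-D3(BJ)/def2-SVP in the gas phase.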